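`O=C[C:6](=[CH2:9])[CH2:4][S:5][C:3]#[N:2]>>O=C[C:6]([CH2:9][N:2]=[C:3]=[S:5])=[CH2:4]`

`COC(=O)[C:6](=[CH2:9])[CH2:4][S:5][C:3]#[N:2]>>COC(=O)[C:6]([CH2:9][N:2]=[C:3]=[S:5])=[CH2:4]`

Each of the two reactions drawn here, read from left to right, is a [3,3]-sigmatropic rearrangement of an allylic cyanate or thiocyanate to an isocyanate or isothiocyanate.

Same in both: a three-carbon frame of C9, C6 and C4, with a terminal methylene C9 double-bonded to C6, and a methylene C4 carrying sulfur S5. S5 bears a cyano group, with C3 triple-bonded to N2. Each reactant is an allylic thiocyanate. The reacting chain runs C9, C6, C4, S5, C3, N2, six atoms, and its two ends meet. N2-C9 forms and S5-C4 breaks. In the same step C6-C9 drops to a single bond, C4-C6 rises to a double bond, C3-S5 rises to a double bond, and N2-C3 goes from triple to double as drawn.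

The one changed group sits on C6. In the formyl member it is an aldehyde group; in the methoxycarbonyl member it is a methyl ester group. Each is joined to C6 through its carbonyl carbon. C6 neither gains nor loses a bond to another atom as drawn, and its bond to the group stays in place. C6 stands next to both C9, which takes on nitrogen, and C4, which gives up sulfur.

Each product is an allylic isothiocyanate: C9 carries N2, and C3 is double-bonded to both N2 and S5.

A barrier means, for both members, the height above the reactant at its lowest located minimum; the numbers compared are barriers at B3LYP-D3(BJ)/def2-SVP in the gas phase; no structure is optimised anew for the other kind of energy: geometries and harmonic frequencies are those of B3LYP-D3(BJ)/def2-SVP; at 1.0 kcal/mol or less a gap counts as too close to call; a free energy here means 298.15 K and an ideal gas at 1 atm for every molecule.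

In electronic energy, the formyl member has a barrier of 20.1 kcal/mol and the methoxycarbonyl member one of 19.0 kcal/mol; the methoxycarbonyl member's is the lower by 1.1 kcal/mol.

The barriers in free energy are 20.7 kcal/mol for the formyl member and 19.6 kcal/mol for the methoxycarbonyl member; between the two lies a gap of 1.1 kcal/mol, the methoxycarbonyl member being the lower.

Between electronic energy and free energy the two barriers move by +0.6 kcal/mol (the formyl member) and +0.6 kcal/mol (the methoxycarbonyl member); the gap, the methoxycarbonyl member's barrier less the formyl member's, stays at -1.1 kcal/mol: unchanged to the tenth.

Taking the counted pairs of the class together, 209 pairs of 152 reactions, barriers move by 0.6 kcal/mol in the median, gaps by 0.4 kcal/mol, each taken without its sign; in eight of ten pairs the gap moves by 1.1 kcal/mol at most; of the 143 pairs whose gap is called in electronic energy, the order in free energy is the same in 127, the reverse in none and too close to call in 16; the count takes in this pair too.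

When a further pair of the class is taken up, take the gap in electronic energy as the estimate of the gap in free energy, usually to within 1.1 kcal/mol; a single barrier moves further, though by less than twice as much: 0.6 kcal/mol in the median against 0.4 kcal/mol; these numbers are on the change of the kind of energy alone, not on how true the harmonic treatment is.

For this pair the gap's move is 0.0 kcal/mol: within the 1.1 kcal/mol that covers eight cases of ten; the methoxycarbonyl member has the lower barrier in electronic energy and in free energy alike: the order holds.

How often such an estimate holds was counted on some computed cases of the class; for further cases it may hold less often.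

B3LYP-D3(BJ)/def2-SVP puts the electronic barriers too low: on the same geometries ωB97M-V/def2-TZVP gives 27.9 kcal/mol for the formyl member and 26.9 kcal/mol for the methoxycarbonyl member.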